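Three aromatic rings make up this molecule, `N(C(=O)Nc1cc[c:2]([c:3](-[c:1]2[c:10](cn[n:5]2[CH3:8])[Br:4])[cH:7]1)[O:6]C)c1ccc(C(C)C)cc1`. At one end sits a benzene ring with an isopropyl group, and opposite that group on the same ring a urea link leads to a second benzene ring. The urea nitrogen on that central ring is bonded to the carbon beside C7. The central ring is joined directly to a five-membered pyrazole ring, with both its nitrogens adjacent, through the single bond C3-C1. Both energies and geometries come from OrbMol v2, a neural network potential. The urea arm and the isopropyl ring lie well away from that bond, and the turning happens at C3-C1 alone. What happens here is a turn about the bond that joins two aromatic rings, by way of the flat form. Around C3-C1, C10 bears a bromine, N5 bears a methyl group, C2 bears a methoxy group and C7 bears a hydrogen. The drawing leaves several questions open. Which edges meet as the rings turn through? How far must the rings turn? How near do the methoxy oxygen and the methyl hydrogens come, and how near does H7 come to the bromine? Does the angle at C1 open, and does the bond between the rings stretch? What does the passage cost, and do the two ends sit level? Going through the plane brings C2 past N5 and C7 past C10. The twist about C3-C1 runs from about 60° at the start to 0° in the transition structure and to about 60° at the end. The dihedral angle C2-C3-C1-C10 is 180° in the transition state. Where C2 passes N5, the nearest approach is O6···H8 at 2.31 Å. On the edge where C7 faces C10, the closest contact at the transition state is H7···Br4 at 2.33 Å. At the transition state the angle C3-C1-N5 comes to 130°; it is 125° at the start and 125° at the end. C3-C1 is 1.50 Å at the saddle point, against 1.47 Å at the start and 1.47 Å at the end. The potential imitates ωB97M-V in def2-TZVPD. That leaves the energies of the three points to read. Barriers count from the first minimum, as gas-phase electronic energy. The passage through the plane costs a 16.3 kcal/mol barrier. The path was traced from one initial conformer. The end minus the start comes to 0.1 kcal/mol, and the two count as level. The passage with C2 facing C10 was not computed.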